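In `CC[C@@:4]1(c2ccccc2OC)[CH2:7][C:2](=O)[O:1]1>>CC[C:4](c1ccccc1OC)=[CH2:7].O=[C:2]=[O:1]`, the bonds to be broken are C7-C2 and C4-O1, and the atom pairs C7-C4 and O1-C2 stay bonded throughout. As drawn, from left to right, this step is a loss of carbon dioxide from a beta-lactone ([2+2] cycloreversion to an alkene). The reactant holds a ring of four atoms, with O1, C2, C7 and C4 in sequence around it. C2 is the carbonyl carbon of the lactone: it lies between the ring oxygen O1 and the methylene carbon C7, and it carries an exocyclic carbonyl oxygen, which bears no label. C7 has two hydrogens and links C2 to C4. C4 closes the ring back to O1 and is the stereocentre of the molecule, with four different substituents: O1, C7, an ethyl group and an aryl group. That aryl group is a benzene ring with a methoxy group ortho to the point of attachment at C4. The bond C7-C2 therefore joins the ring methylene to the carbonyl carbon, while C4-O1 joins the ring oxygen to a tertiary benzylic carbon. The ethyl group, the benzene ring and the methoxy group all lie outside the four-membered ring, and none of their bonds is on the list of changes. Two molecules result. C7-C4 rises to a double bond, which makes a terminal alkene: C7 is now a methylene end, and C4 bears the ethyl and aryl groups and is no longer a stereocentre. O1-C2 rises to a double bond, and C2, now bonded to its two oxygens alone, departs as carbon dioxide. Counted from the reactant at its lowest located minimum: electronic energies, gas phase, geometries from B3LYP-D3(BJ)/def2-SVP throughout. At B3LYP-D3(BJ)/def2-SVP this step's barrier is 31.2 kcal/mol, at B3LYP-D3(BJ)/def2-TZVP 28.0 kcal/mol: a move by -3.2 kcal/mol. That move has a median of -3.1 kcal/mol in its class (166 steps computed alike) and runs from -3.9 kcal/mol to -2.3 kcal/mol in eight of ten: this step lies inside that span. For a next step of this class computed alike: add the class's median to the barrier at B3LYP-D3(BJ)/def2-SVP and allow for 0.8 kcal/mol: so near the sum came to the barrier at B3LYP-D3(BJ)/def2-TZVP in eight of ten or more of these steps. For this step the sum is 28.1 kcal/mol and the barrier at B3LYP-D3(BJ)/def2-TZVP 28.0 kcal/mol: 0.1 kcal/mol apart, within the allowance. This step's barrier is better taken from ωB97M-V/def2-TZVP, which on the same geometries gives 38.4 kcal/mol.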